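`CCC(=O)[C@@H:7]1[CH2:2][C:6](c2ccccc2)=[N:5]1`

Start with the reactant, and keep your eye on what hangs from the ring. It holds a ring of four atoms. What sits on C7? A hydrogen and a ketone carbonyl with an ethyl group behind it. What sits on C6? A phenyl ring, and C6 is doubly bonded to N5. C2 is a plain methylene carbon linking C6 to C7.

Here is the step as drawn: `CCC(=O)[C@@H:7]1[CH2:2][C:6](c2ccccc2)=[N:5]1>>CCC(=O)/[CH:7]=[N:5]\[C:6](c1ccccc1)=[CH2:2]`.

As drawn, from left to right, this step is a four-electron ring opening of a 1-azetine.

Now read the bonds. C2-C7 breaks, so the ring opens. N5-C7 rises to a double bond, C2-C6 rises to a double bond, and C6-N5 drops to a single bond. The carbonyl group, the ethyl group and the phenyl ring stand on both sides of the arrow.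

So what do you want to know? How high is the barrier to all this? From where is it counted? How does the figure move when the level changes? And where does the step end up?

For any figure you need a convention: energies are given in electronic energy at ωB97M-V/def2-TZVP//B3LYP-D3(BJ)/def2-SVP in the gas phase, unless something else is named, and a barrier is counted from the reactant at its lowest located minimum. On that footing, the calculation arrives at a barrier in electronic energy above the reactant at its lowest located minimum at ωB97M-V/def2-TZVP//B3LYP-D3(BJ)/def2-SVP in the gas phase that comes to 37.0 kcal/mol.

From where do you count? The path has a minimum of its own at the reactant end, a starting point in its own right. Counting from there, you have a barrier in electronic energy above the minimum at the reactant end of the path at ωB97M-V/def2-TZVP//B3LYP-D3(BJ)/def2-SVP in the gas phase that comes to 37.0 kcal/mol.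

Now the level of theory. What does each one give for this saddle point?

With the saddle point and the minima on both sides kept as optimised at B3LYP-D3(BJ)/def2-SVP, the barrier in electronic energy above the reactant at its lowest located minimum in the gas phase comes to 33.1 kcal/mol at B3LYP-D3(BJ)/def2-SVP, 31.8 kcal/mol at B3LYP-D3(BJ)/def2-TZVP, 38.0 kcal/mol at M06-2X/6-31G(d), 38.4 kcal/mol at ωB97X-D/def2-TZVP and 37.0 kcal/mol at ωB97M-V/def2-TZVP.

Take the shifts one at a time, each against the level of the geometry. Begin with the change that stays within one functional: in electronic energy in the gas phase, the change from B3LYP-D3(BJ)/def2-SVP to B3LYP-D3(BJ)/def2-TZVP//B3LYP-D3(BJ)/def2-SVP lowers the barrier, counted from the reactant at its lowest located minimum, by 1.3 kcal/mol. What about the next one? Here, in electronic energy in the gas phase, the change from B3LYP-D3(BJ)/def2-SVP to M06-2X/6-31G(d)//B3LYP-D3(BJ)/def2-SVP raises the barrier, counted from the reactant at its lowest located minimum, by 4.9 kcal/mol. And the third? For this one, in electronic energy in the gas phase, the change from B3LYP-D3(BJ)/def2-SVP to ωB97X-D/def2-TZVP//B3LYP-D3(BJ)/def2-SVP raises the barrier, counted from the reactant at its lowest located minimum, by 5.3 kcal/mol.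

Where does the step lead, then?

The path closes with a reaction energy in electronic energy between the minima at the two ends of the path at B3LYP-D3(BJ)/def2-SVP in the gas phase that comes to 3.9 kcal/mol.

The step also has a reaction energy in electronic energy between the minima at the two ends of the path at ωB97M-V/def2-TZVP//B3LYP-D3(BJ)/def2-SVP in the gas phase that comes to 8.0 kcal/mol.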